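`[H]/N=[C:7](\[C:2]#N)[NH:5][C:3](=O)O`

A: C7 carries three groups: an imine nitrogen, the cyano group through its carbon C2, and the nitrogen N5. N5 in turn sits on C3, the carbon of a carboxyl group with its carbonyl oxygen and its hydroxyl. So C7 and C3 are joined through N5, and C2 is attached to C7 alone.

B: What does the step do to that skeleton?

A: It is written as `[H]/N=[C:7](\[C:2]#N)[NH:5][C:3](=O)O>>N#[C:2][C:3](=O)O.N=[C:7]=[NH:5]`. C3-C2 forms, C7-C2 breaks and N5-C3 breaks, while N5-C7 rises to a double bond. C2 has to leave C7 and attach to C3. C3 has to let go of N5. C7 keeps both of its nitrogens.

B: What stays untouched in the drawing?

A: The triple bond of the cyano group, the carbonyl oxygen and hydroxyl on C3, and the imine nitrogen on C7 all keep their places.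

B: Which atoms make up the ring at the transition state?

A: C2, C3, N5 and C7, a ring of four atoms.

B: What would one foresee from the drawing alone, with the structures as the only guide?

A: The forecaster reasoned that a four-centre shift of this kind would be costly. It thought the moving cyano carbon would have poor overlap with C7 and C3 at once. It argued that C3 would be a reluctant acceptor because it would already be electron-poor, but that reason is mistaken, since being electron-poor makes a carbonyl carbon a better acceptor.

B: And the sequence of events?

A: The forecaster expected C3-C2 to develop before N5-C3 would rupture. It pictured the transition state as central on the path.

B: So a single motion?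

A: The forecaster concluded that the two bond events would be staggered and that the path would run in two stages.

B: Then let us follow the path from the reactant end. On what footing?

A: What follows is electronic energy at B3LYP-D3(BJ)/def2-SVP in the gas phase wherever nothing else is named, with each barrier counted from the minimum at the reactant end of the path. The bond orders are of Wiberg's kind, in the IAO basis.

B: What is there to look at on the way up?

A: Look at the distances from C2 to C3 and C7, and at N5-C3. 24% into the stretch of the path in which the bonds change, the electronic energy at B3LYP-D3(BJ)/def2-SVP in the gas phase stands at 41.9 kcal/mol above the minimum at the reactant end of the path; C3-C2 is 2.29 Å long (bond order 0.06), C7-C2 is 1.76 Å long (0.79), N5-C3 is 1.45 Å long (0.92).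

B: How high is the top, and where does it lie?

A: The transition state lies at 54% of the stretch of the path in which the bonds change. The climb comes out as a barrier of 81.4 kcal/mol in electronic energy above the minimum at the reactant end of the path at B3LYP-D3(BJ)/def2-SVP in the gas phase. Beside it stands a barrier of 80.4 kcal/mol in electronic energy above the minimum at the reactant end of the path at ωB97M-V/def2-TZVP//B3LYP-D3(BJ)/def2-SVP in the gas phase. The blind forecast of 50.0 kcal/mol for the barrier in electronic energy above the minimum at the reactant end of the path at B3LYP-D3(BJ)/def2-SVP in the gas phase was 31.4 kcal/mol too low. The blind forecast that the transition state would be central holds: judged by how far the bond changes have come, the transition state is central.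

B: Which bond has moved furthest at the top?

A: At the transition state, C3-C2 is less advanced than C7-C2, and at the transition state, N5-C3 is less advanced than C7-C2.

B: Do the bonds change together or one after the other?

A: Take each bond at its midpoint. C7-C2 is half changed at 38% of the stretch of the path in which the bonds change. C3-C2 is half changed at 55% of that stretch, and N5-C3 is half changed at 69% of that stretch. Along the path C3-C2 lags behind C7-C2, and along the path N5-C3 lags behind C7-C2.

B: And the two bonds on which the sequence turned?

A: Concerning C3-C2 and N5-C3, the blind forecast that C3-C2 would change before N5-C3 along the path has the numbers leaning in its favour: they put C3-C2 ahead, though not by enough on every measure for a firm call.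

B: And the shape of the path?

A: The forecast that the path would run in two stages does not hold: along the path the bonds change in one stage.

B: Where do the atoms stand past the top?

A: The same three bonds tell it. 99% into the stretch of the path in which the bonds change, the electronic energy at B3LYP-D3(BJ)/def2-SVP in the gas phase stands at 44.3 kcal/mol above the minimum at the reactant end of the path; C3-C2 is 1.49 Å long (bond order 0.95), C7-C2 is 2.77 Å long (0.00), N5-C3 is 2.09 Å long (0.15). At 99% of that stretch the path is not yet at its end: the energy there lies 17.8 kcal/mol above the minimum at the product end of the path. The step as drawn carries a reaction energy of 26.5 kcal/mol in electronic energy between the minima at the two ends of the path at B3LYP-D3(BJ)/def2-SVP in the gas phase.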